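`CC(C)[C:9]([C:2](C)=[O:10])=[C:1]=[O:5].[CH2:3]=[O:7]>>CC(C)[C:9]1=[C:2](C)[O:10][CH2:3][O:7][C:1]1=[O:5]`

`CC(C)[C:9]([C:2](C)=[O:10])=[C:1]=[O:5].C[CH:3]=[O:7]>>CC(C)[C:9]1=[C:2](C)[O:10][C@H:3](C)[O:7][C:1]1=[O:5]`

The pair shown is made of two reactions of a single class: from left to right as drawn, a [4+2] cycloaddition of an alpha-oxoketene with a carbonyl compound to a 1,3-dioxin-4-one each time.

The hydrogen member and the methyl member share one left-hand partner, the alpha-oxoketene `C[C:2](=[O:10])[C:9](=[C:1]=[O:5])C(C)C`. In it, C9 carries an isopropyl group, an acetyl group attached through C2 with its carbonyl oxygen O10, and the ketene carbon C1 with its oxygen O5. The second left-hand partner holds the carbonyl double bond between C3 and O7: it is `[CH2:3]=[O:7]` in the hydrogen member and `C[CH:3]=[O:7]` in the methyl member. The right-hand side of each reaction is a single molecule with a six-membered ring, `C[C:2]1=[C:9](C(C)C)[C:1](=[O:5])[O:7][CH2:3][O:10]1` in the hydrogen member and `C[C:2]1=[C:9](C(C)C)[C:1](=[O:5])[O:7][C@@H:3](C)[O:10]1` in the methyl member. Two bonds are new on the right-hand side, O10-C3 and C1-O7, and they close the ring C9, C2, O10, C3, O7, C1. No bonded pair of atoms comes apart. O10-C2, C9-C1 and C3-O7 each drops to a single bond, and C2-C9 rises to a double bond. The one group that is changed stands on C3: hydrogen in the hydrogen member, methyl in the methyl member. It sits directly on an atom whose bonds change, on the carbonyl carbon on the left-hand side and on the ring carbon between O10 and O7 on the right-hand side.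

Only the medium changes; the reaction energies stay electronic and at B3LYP-D3(BJ)/def2-SVP; in the solvent model no structure is relaxed again: reactants and products stand as optimised in the gas phase; reaction energies are ranked with their signs, the more negative being the lower, and not ranked at 1.0 kcal/mol or less apart; a reaction energy is, for both members, the difference between the separate, relaxed molecules of the two sides, left-hand side subtracted from right-hand side. The hydrogen member's reaction energy in the gas phase amounts to -35.8 kcal/mol, the methyl member's to -33.4 kcal/mol, so that the hydrogen member lies 2.4 kcal/mol lower. For the reaction energy in a conductor-like polarizable continuum model of toluene the calculation returns -35.1 kcal/mol for the hydrogen member and -32.3 kcal/mol for the methyl member, so that the hydrogen member lies 2.8 kcal/mol lower. Subtracting the hydrogen member's reaction energy from the methyl member's gives the energy of a formal exchange: the methyl member's reaction forwards, the hydrogen member's backwards. The shifts from the gas phase to the conductor-like model of toluene are +0.7 kcal/mol (the hydrogen member) and +1.1 kcal/mol (the methyl member); the difference reads +2.4 kcal/mol in the gas phase and +2.8 kcal/mol in the conductor-like model of toluene and so changes by 0.4 kcal/mol. From 468 reactions of this class 824 pairs were formed and counted: signs aside, the median is 0.9 kcal/mol for a reaction energy's shift and 0.3 kcal/mol for a difference's change, and 0.6 kcal/mol bounds the change in eight pairs out of ten; 551 pairs can be ranked in the gas phase, and in the conductor-like model of toluene the ranking is unchanged in 524, reversed in none and lost, as too close, in 27; this pair was itself counted. In the case of one more pair from this class, the difference in the gas phase serves as the estimate in the conductor-like model of toluene, to within 0.6 kcal/mol eight times out of ten; of the 551 ranked pairs the ranking survives in 524; the 0.3 kcal/mol of a difference compares with 0.9 kcal/mol for a reaction energy on its own: at least double; the counts compare one setting with the other and give no verdict on the continuum model. This pair: a change of 0.4 kcal/mol in the difference, within the 0.6 kcal/mol that covers eight pairs in ten; in the gas phase as in the conductor-like model of toluene, the lower reaction energy belongs to the hydrogen member.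

How often such an estimate holds was counted on some computed cases of the class; for further cases it may hold less often.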